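Student: Can you take me along the path of this diazo compound and this alkyne?

Tutor: Gladly, and we begin with what the drawings show around the reacting atoms. The diazo compound is `COC(=O)[C:9](C(C)=O)=[N+:7]=[N-:3]`. Its C9 carries two groups, a methyl ester group and an acetyl group, and it is bonded to N7, which in turn is bonded to N3 at the end of the chain. N7 carries a formal positive charge and N3 a formal negative one. The alkyne is `c1coc(C[C:5]#[CH:8])n1`. Its C8 is the terminal carbon and holds a hydrogen, and its C5 holds a methylene group. That methylene group leads on to a five-membered ring with one oxygen and one nitrogen in it.

Now the whole step as drawn: `COC(=O)[C:9](C(C)=O)=[N+:7]=[N-:3].c1coc(C[C:5]#[CH:8])n1>>COC(=O)[C@:9]1(C(C)=O)[N:7]=[N:3][C:5](Cc2ncco2)=[CH:8]1`. The step drawn here, read from left to right, is a 1,3-dipolar cycloaddition of a diazo compound to an alkyne.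

Reading the two sides against each other, two bonds form, C9-C8 and N3-C5. C8-C5 is drawn triple on the left and double on the right. The product as drawn holds a new five-membered ring with two nitrogens and three carbons. On the right, C9 has four single bonds: two to its groups, one to N7 and one to C8. The methylene group, the ester group, the acetyl group and the ring with oxygen and nitrogen are drawn alike on both sides. The path runs in one stage.

We need two conventions for the numbers. The setting, unless another is named: electronic energy, B3LYP-D3(BJ)/def2-SVP, the gas phase, with a barrier measured from the complex of the two partners. The bond orders are of Wiberg's kind, in the IAO basis and the charges are IAO charges.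

Now look at the two pairs of atoms that bond, C9 with C8 and N3 with C5. 4% into the stretch of the path in which the bonds change, the electronic energy at B3LYP-D3(BJ)/def2-SVP in the gas phase stands at 17.8 kcal/mol above the complex of the two partners; C9-C8 is 2.54 Å long (bond order 0.06), N3-C5 is 2.49 Å long (0.06).

How high is the barrier? The climb comes out as a barrier that comes to 28.1 kcal/mol above the complex of the two partners, in electronic energy at B3LYP-D3(BJ)/def2-SVP in the gas phase. Beside it stands a barrier that comes to 30.5 kcal/mol above the complex of the two partners, in electronic energy at ωB97M-V/def2-TZVP//B3LYP-D3(BJ)/def2-SVP in the gas phase.

Where does the transition state lie? The transition state is reached at 38% of the stretch of the path in which the bonds change.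

How far have the forming bonds come at that point? At the transition state the two forming bonds stand, on average, at 32% of their change in bond order; under 40% counts as early and over 60% as late, so it is early; the per cent of the stretch measures something else, the place on the way.

Return to C9-C8 and N3-C5 for the next point on the way. 74% into the stretch of the path in which the bonds change, the electronic energy at B3LYP-D3(BJ)/def2-SVP in the gas phase stands at 5.8 kcal/mol above the complex of the two partners; C9-C8 is 1.80 Å long (bond order 0.79), N3-C5 is 1.76 Å long (0.80). At 74% of that stretch the path is not yet at its end: the energy there lies 30.2 kcal/mol above the minimum at the product end of the path. The step as drawn has a reaction energy of -24.4 kcal/mol between the minima at the two ends of the path, in electronic energy at B3LYP-D3(BJ)/def2-SVP in the gas phase.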